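At the reactant end of the path two separate molecules face each other. One is `C=CC[N+:5](=[CH2:1])[O-:6]`, in which the methylene carbon C1 is doubly bonded to N5, N5 carries a formal positive charge and an allyl group, and O6 carries the formal negative charge. The other is `C/[CH:2]=[CH:7]/C=O`, an alkene whose carbon C2 bears a methyl group and whose carbon C7 bears the aldehyde group. The product, `C=CC[N:5]1[CH2:1][C@H:7](C=O)[C@@H:2](C)[O:6]1`, is a saturated ring of five atoms in which C1, C7, C2, O6 and N5 are linked in turn.

Reading the drawn structures against each other identifies what has to happen. C1-C7 forms and O6-C2 forms, so the ring closes at both ends of the three-atom unit. C1-N5 drops to a single bond, and C7-C2 drops to a single bond. The allyl group on N5 and the aldehyde group on C7 appear unaltered in the product. In the calculation the reacting atoms form a ring of five atoms at the transition state, and the arrangement is exo, with the enal s-trans.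

Three questions remain open from the structures alone. Where along the path does the transition state lie? Does the path show one episode of bond change or several? How high is the barrier?

Two conventions are needed for what follows: by bond order is meant the Wiberg bond order in the IAO basis, by charge the IAO charge, and energies are given in electronic energy at B3LYP-D3(BJ)/def2-SVP in the gas phase, unless something else is named, and a barrier is counted from the complex of the two partners.

The place to begin is the two gaps that are to close, C1 to C7 and O6 to C2, at the reactant end of the stretch. In the computed path, 1% into the stretch of the path in which the bonds change, the electronic energy at B3LYP-D3(BJ)/def2-SVP in the gas phase stands at 5.0 kcal/mol above the complex of the two partners; C1-C7 is 2.88 Å long (bond order 0.04), O6-C2 is 2.50 Å long (0.07).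

On the number of episodes, along the path the bonds change in one stage. For each of the two new bonds the midpoint of its change can be located separately: C1-C7 is half changed at 63% of the stretch of the path in which the bonds change, and O6-C2 is half changed at 57% of that stretch.

As for the saddle point, the transition state comes at 53% of that stretch, and judged by how far the bond changes have come, the transition state is early. The top of the path's own profile corresponds to a 14.8 kcal/mol barrier in electronic energy above the complex of the two partners at B3LYP-D3(BJ)/def2-SVP in the gas phase. A single-point evaluation on the same geometries returns a 16.4 kcal/mol barrier in electronic energy above the complex of the two partners at ωB97M-V/def2-TZVP//B3LYP-D3(BJ)/def2-SVP in the gas phase.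

What remains to inspect is the product side of the saddle point, again at the same two contacts and with the energy beside them. There, 75% into the stretch of the path in which the bonds change, the electronic energy at B3LYP-D3(BJ)/def2-SVP in the gas phase stands at 8.0 kcal/mol above the complex of the two partners; C1-C7 is 1.97 Å long (bond order 0.65), O6-C2 is 1.74 Å long (0.69).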